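I start at the reactant end, with two separate molecules. The step as drawn is `COC(=O)[C:7]#[N+:6][S-:5].COC(=O)[C:4]#[C:3]C(F)(F)F>>COC(=O)[c:7]1[n:6][s:5][c:4](C(=O)OC)[c:3]1C(F)(F)F`. The step drawn here, read from left to right, is a 1,3-dipolar cycloaddition of a nitrile sulfide to an alkyne.

I read the left side. In `COC(=O)[C:7]#[N+:6][S-:5]` three atoms make up the dipole. C7 is triple-bonded to N6, N6 carries the formal plus, and S5 at the end of the chain carries the formal minus. C7 also bears an ester group. In `COC(=O)[C:4]#[C:3]C(F)(F)F` the triple bond is C3-C4. C3 bears the trifluoromethyl group. C4 bears the second ester group.

Now the right side. The drawn molecule holds a five-membered ring with one nitrogen and one sulfur, and it has no formal charges. I follow the labels around that ring. C7 is joined to C3, and that is a new bond. S5 is joined to C4, and that is the other new bond. So two bonds form. C7-N6 and C3-C4 are drawn triple on the left, and both stand in the ring on the right. N6 and S5 stay bonded to each other.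

I want numbers now, so I fix the terms. What follows is electronic energy at B3LYP-D3(BJ)/def2-SVP in the gas phase wherever nothing else is named, with each barrier counted from the complex of the two partners. The bond orders are of Wiberg's kind, in the IAO basis.

I look at the two pairs of atoms that the new bonds join, C7 with C3 and S5 with C4. At 2% of the stretch of the path in which the bonds change the electronic energy at B3LYP-D3(BJ)/def2-SVP in the gas phase is 9.5 kcal/mol above the complex of the two partners, with C7-C3 at 2.89 Å (bond order 0.04), S5-C4 at 2.85 Å (0.09).

Where does the transition state lie? The transition state lies at 28% of the stretch of the path in which the bonds change.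

I stay with the same four atoms, C7, C3, S5 and C4. At 28% of the stretch of the path in which the bonds change the electronic energy at B3LYP-D3(BJ)/def2-SVP in the gas phase is 11.4 kcal/mol above the complex of the two partners, with C7-C3 at 2.55 Å (bond order 0.15), S5-C4 at 2.61 Å (0.22).

How high is the barrier? The calculation arrives at a barrier in electronic energy above the complex of the two partners at B3LYP-D3(BJ)/def2-SVP in the gas phase that comes to 11.4 kcal/mol. Beside it stands a barrier in electronic energy above the complex of the two partners at ωB97M-V/def2-TZVP//B3LYP-D3(BJ)/def2-SVP in the gas phase that comes to 11.5 kcal/mol.

How far have the two forming bonds come at that point? The two forming bonds have made 15% of their change in bond order at the transition state, on average: by that measure (under 40% early, over 60% late) it is early; where it lies on the way, in per cent of the stretch, is another measure. The path runs in one stage.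

How much remains? At 28% of the stretch of the path in which the bonds change the path is not yet at its end: the energy there lies 88.9 kcal/mol above the minimum at the product end of the path. The step closes with a -77.5 kcal/mol reaction energy in electronic energy between the minima at the two ends of the path at B3LYP-D3(BJ)/def2-SVP in the gas phase. This step's reaction energy is better taken from ωB97M-V/def2-TZVP, which on the same geometries gives -89.4 kcal/mol.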